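The forecaster could see the structures, the list of bonds that change, the level of theory and the medium; it could see no number of the calculation. The reactant `C[O:1][CH:6](O)[CH:7](O)[C:8]#N` carries a methoxy group and a hydroxyl group on C6, and a hydroxyl group and a cyano group on C7. It gives two products, `O/[CH:7]=[CH:6]\O` and `C[O:1][C:8]#N`. To get there, O1-C8 forms, C7-C8 breaks and C6-O1 breaks. The atoms O1, C6, C7 and C8 make up a ring of four atoms at the transition state.

The forecaster reasoned that a ring of four atoms in which four electrons shift has no orbital-allowed thermal route, and it reasoned that the barrier should therefore be high. It expected some relief from the substituents. The hydroxyl groups on the two carbons of the coming double bond were thought to support positive character on C6 as the methoxy oxygen leaves. The cyano group was mistakenly thought to support negative character on C7 as the carbon chain is cut; in fact it is the very group that this cut removes from C7. The forecaster concluded that the two cleavages would be matched as push and pull, so the barrier should lie under that of an unsubstituted fragmentation through four centres. For the geometry, the forecaster expected both breaking bonds to be stretched but not yet gone at the saddle point. It expected the carbon-oxygen bond to be well extended with the help of the neighbouring hydroxyl group. It expected the carbon-carbon bond to be stretched further still. With the new bond to oxygen expected to be only partly made, the forecaster judged that the transition state would be central.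

The calculation locates a saddle point with a single imaginary frequency of 398i cm-1. The geometry comes next, beginning with the bond from the methoxy oxygen to its old carbon. The calculation gives C6-O1 measuring 1.38 Å at the reactant end of the path and C6-O1 measuring 2.01 Å at the transition state. On this length: the forecast of 1.95 Å for C6-O1 is 0.06 Å shorter than the calculated value and counts as a hit. For the bond to the cyano carbon the calculation gives C7-C8 measuring 1.47 Å at the reactant end of the path and C7-C8 measuring 1.56 Å at the transition state. On this length: the forecast of 2.15 Å for C7-C8 is 0.59 Å longer than the calculated value. The new bond appears with O1-C8 measuring 1.54 Å.

The next question is how far each bond has come in electronic terms; here charges are IAO charges and bond orders are Wiberg bond orders in the IAO basis, at B3LYP-D3(BJ)/def2-SVP. By this count, C6-O1 has covered 65% of the way to its product bond order at the transition state, and O1-C8 has covered 56% of the way to its product bond order. For the chain bond, C7-C8 has covered 17% of the way to its product bond order. As for the sequence, along the path C7-C8 lags behind C6-O1, and along the path C7-C8 lags behind O1-C8. Over the whole set, the three forming and breaking bonds have made 46% of their change in bond order on average at the transition state. On the place of the saddle point along the path: the blind forecast that the transition state would be central holds: the saddle point is central.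

What remains is the height of the saddle point. For the energies, barriers are counted from the minimum at the reactant end of the path; unless something else is named they are given in electronic energy, in the gas phase, at M06-2X/def2-TZVP//B3LYP-D3(BJ)/def2-SVP. The calculation gives a 20.5 kcal/mol reaction energy in electronic energy between the minima at the two ends of the path at M06-2X/def2-TZVP//B3LYP-D3(BJ)/def2-SVP in the gas phase. According to the calculation, with the saddle point and the minima on both sides kept as optimised at B3LYP-D3(BJ)/def2-SVP, the barrier in electronic energy above the minimum at the reactant end of the path in the gas phase comes to 53.0 kcal/mol at B3LYP-D3(BJ)/def2-SVP, 59.2 kcal/mol at ωB97M-V/def2-TZVP and 63.0 kcal/mol at M06-2X/def2-TZVP. On the barrier: the blind forecast of 55.0 kcal/mol for the barrier in electronic energy above the minimum at the reactant end of the path at M06-2X/def2-TZVP//B3LYP-D3(BJ)/def2-SVP in the gas phase lies 8.0 kcal/mol under the calculated value.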